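Bonds to make and break in `COc1ccccc1[C:2]1=[CH:8][C@@H:5]([SiH3:7])[CH:1]=[CH:4]1>>COc1ccccc1[C:2]1=[CH:4][C@H:1]([SiH3:7])[CH:5]=[CH:8]1`: Si7-C1 has to form and Si7-C5 has to break.

As drawn, from left to right, this step is a [1,5]-sigmatropic shift of a silyl group around a cyclopentadiene ring.

Note to self, so I can rebuild this from the drawing alone. The ring of the reactant has five carbons, and going round it they run C2, C8, C5, C1, C4 and back to C2. Two ring bonds are drawn double, C2-C8 and C1-C4. C5 is the one saturated ring carbon, and it holds one hydrogen plus the silyl group, which is Si7 with its three hydrogens. C1 is bonded directly to C5, so silicon moves across a ring bond that is already there and lands on the neighbouring carbon.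

Now the product. C1 is the saturated ring carbon, holding one hydrogen and Si7, and C5 keeps its hydrogen but has lost silicon. The double bonds have moved round the ring as well: C5-C8 rises to a double bond, and C4-C2 rises to a double bond. C1-C4 drops to a single bond, and C2-C8 drops to a single bond.

What sits on and next to the reacting atoms? C1 and C5 each hold one hydrogen throughout, and so do their ring neighbours C4 and C8. The one substituent on the ring besides the silyl group is on C2, the carbon bonded to both C4 and C8: a phenyl ring with a methoxy group on the ortho carbon. C2 is two ring bonds away from C5 and two ring bonds away from C1, so the aryl group stands in the same relation to the silicon-bearing carbon on both sides of the arrow. Both sides have the same connectivity as plain structures. The two drawings differ in the handedness mark at the silicon-bearing carbon, and the product as drawn is the mirror image of the reactant.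

At B3LYP-D3(BJ)/def2-SVP in the gas phase: electronic energies, counted from the minimum at the reactant end of the path; a bond's progress is the share made of its change in Wiberg bond order between the path's two ends.

14.8 kcal/mol is the barrier, +0.4 kcal/mol the reaction energy.

At the saddle point Si7-C1 measures 2.15 Å (bond order 0.43) and Si7-C5 measures 2.16 Å (bond order 0.43).

50%: so far, on the mean, the two forming and breaking bonds have come at the saddle point; over 152 steps of the class, computed alike, the median is 51%, and the middle eight tenths run from 49% to 54%: this step lies at the lower edge of that span, within a point of its end.

Cut in two at their median reaction energy, +1.4 kcal/mol, these steps part so: the half with the lower reaction energies has its saddle points at a median of 50%, the other half at 52%: in this class the bonds have come less far at the saddle points of the steps with the lower reaction energies; this step is of the half with the lower reaction energies.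

Beside two other classes computed alike, from the most downhill on, each with its median reaction energy and the median of how far the bonds have come at its saddle points: 120 steps of the kind a 1,3-dipolar cycloaddition of an azomethine imine to an alkene: -37.5 kcal/mol, 31%; 66 steps of the kind a transfer of two hydrogens from formic acid to a carbonyl group, drawn as one step: -17.7 kcal/mol, 42%; this step's own class, 152 steps: +1.4 kcal/mol, 51%.

On a next step of this step's class allow for 3 points to either side of the class's median: eight of ten or more of its steps lie within that; less far the lower that next step's reaction energy.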